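`[CH2:5]=[N+:7]=[N-:2].CC(C)[C:8]#[CH:3]>>CC(C)[C:8]1=[CH:3][N:2]=[N:7][CH2:5]1`

`[CH2:5]=[N+:7]=[N-:2].c1ccc([C:8]#[CH:3])nc1>>c1ccc([C:8]2=[CH:3][N:2]=[N:7][CH2:5]2)nc1`

The two reactions drawn here belong to one class: read from left to right, each is a 1,3-dipolar cycloaddition of a diazo compound to an alkyne.

The single change between the two structures is the group on C8 of the alkyne, an atom at which a new bond forms: an isopropyl group in the isopropyl member, a 2-pyridyl group in the 2-pyridyl member. The isopropyl group is joined to C8 through its central carbon, which carries two methyl groups; the 2-pyridyl group is joined through the carbon next to the nitrogen of a pyridine ring. In both members the other reactant is diazomethane, a chain of three atoms: the methylene carbon C5, the central N7 with a formal positive charge, and the terminal N2 with a formal negative charge. The alkyne is terminal, with the triple bond C8-C3 and a hydrogen on C3. Two bonds form in each reaction: C5-C8 joins the methylene carbon to the substituted alkyne carbon, and N2-C3 joins the terminal nitrogen to the alkyne carbon that bears hydrogen. No bond breaks outright; C5-N7 drops to a single bond, and C8-C3 drops to a double bond. Each product is a neutral five-membered ring of C8, C3, N2, N7 and C5, with a double bond C8-C3, a double bond N7-N2 and a methylene unit at C5.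

A gap is called only where it is larger than 1.0 kcal/mol; the numbers compared are electronic energies in the gas phase; the geometries come from B3LYP-D3(BJ)/def2-SVP for both levels; the zero of both barriers is the separated molecules. The isopropyl member's barrier stands at 19.7 kcal/mol and the 2-pyridyl member's at 13.9 kcal/mol at M06-2X/def2-TZVP, a gap of 5.8 kcal/mol with the 2-pyridyl member as the lower. At ωB97M-V/def2-TZVP the barrier is 18.3 kcal/mol for the isopropyl member and 12.9 kcal/mol for the 2-pyridyl member; the gap is 5.4 kcal/mol, and the lower barrier is the 2-pyridyl member's. Set against M06-2X/def2-TZVP, ωB97M-V/def2-TZVP moves the isopropyl member's barrier by -1.4 kcal/mol and the 2-pyridyl member's by -1.0 kcal/mol; the gap, the 2-pyridyl member's barrier less the isopropyl member's, goes from -5.8 kcal/mol to -5.4 kcal/mol: a move of 0.4 kcal/mol. Over 329 counted pairs, made of 315 reactions of this class, a barrier's move has a median size of 1.7 kcal/mol, a gap's move one of 0.2 kcal/mol, and eight of ten gaps move by no more than 0.5 kcal/mol; 252 of the pairs have a gap that is called at M06-2X/def2-TZVP: at ωB97M-V/def2-TZVP the order is kept in 239 of these, turned round in none and too close to call in 13; this pair is among those counted. With a further pair of the class in view, the estimate of the gap at ωB97M-V/def2-TZVP is the gap at M06-2X/def2-TZVP, to within 0.5 kcal/mol in eight cases of ten; a barrier by itself moves by 1.7 kcal/mol in the median, at least twice as far as a gap (0.2 kcal/mol); these numbers are on the change of level alone, not on how true either level is. Here the gap moves by 0.4 kcal/mol, which is within the allowance of 0.5 kcal/mol; the pair's order holds: the 2-pyridyl member has the lower barrier at M06-2X/def2-TZVP and at ωB97M-V/def2-TZVP.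

How often such an estimate holds was counted on some computed cases of the class; for further cases it may hold less often.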